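In `Clc1ccc([N:8]=[N+:7]=[N-:9])cc1.C[C:5]#[C:2]Br>>C[c:5]1[n:9][n:7][n:8](-c2ccc(Cl)cc2)[c:2]1Br` the bonds to make are N8-C2 and N9-C5, and none has to break outright. The step drawn here, read from left to right, is a 1,3-dipolar cycloaddition of an azide to an alkyne.

Take the azide first. It is a chain of three nitrogens on a benzene ring. N8 is the end bonded to that ring, N7 is the middle atom with the formal positive charge, and N9 is the free end with the formal negative charge. N8-N7 and N7-N9 are both drawn as double bonds. The benzene ring carries a chlorine atom para to N8, and the bond from N8 to the ring is the same on both sides of the arrow.

The other molecule is an alkyne with three carbons in a row. C5 and C2 are the two carbons of the triple bond. C5 bears a methyl group and C2 bears a bromine atom, so the two ends of the triple bond differ, and neither end has a hydrogen. The carbon-bromine bond and the bond from C5 to the methyl carbon are the same on both sides of the arrow too.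

The drawn pairing puts the ring-bearing nitrogen N8 on the bromine-bearing carbon C2, and the free end N9 on the methyl-bearing carbon C5. The other three bonds that change are N8-N7, N7-N9 and C2-C5. No atom leaves any of them: N8, N7 and N9 remain a chain, and C2 and C5 remain bonded to each other.

New in the product is a five-membered ring of three nitrogens and two carbons, closed by N8-C2 and N9-C5, and N8-N7, N7-N9 and C2-C5 all stand in it as ring bonds. The formal charges of the azide are gone. N8 bears the chlorophenyl group, C2 the bromine atom and C5 the methyl group, while N7 and N9 carry their ring bonds alone.

Counted from the separated molecules; in this class two molecules meet at the saddle point; all at B3LYP-D3(BJ)/def2-SVP, geometries and harmonic frequencies too, as ideal gases at 298.15 K and 1 atm each. Added here are the changes in zero-point energy and thermal enthalpy and the entropy term, which is minus the temperature times the change in entropy. In electronic energy 15.3 kcal/mol, in free energy 27.1 kcal/mol: this reaction's correction comes to +11.8 kcal/mol. The entropy term alone comes to +11.5 kcal/mol: at the saddle point two molecules move as one unit, and free motion has turned into vibration. Four in five of 132 counted reactions of the class show a correction from +11.5 kcal/mol to +14.1 kcal/mol, median +12.4 kcal/mol; here it lies inside that range. Adding 12.4 kcal/mol to the electronic barrier of each of these reactions gave the one in free energy to within 1.7 kcal/mol in at least four cases in five: the margin to keep. This reaction's own sum, 27.7 kcal/mol, misses the computed 27.1 kcal/mol by 0.6 kcal/mol: inside the margin.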